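In the diene `[CH2:1]=[CH:4][C:2](=[CH2:7])C(F)(F)F` the trifluoromethyl group sits on C2, an inner carbon of the four-carbon chain whose methylene ends are C1 and C7. In the aldehyde `[O:8]=[CH:6]C1CC1` the carbonyl carbon C6 carries a cyclopropyl ring and is doubly bonded to O8. The bonds C1-C6 and C7-O8 form, while C4-C2 rises to a double bond. C1-C4, C2-C7 and C6-O8 each drop to a single bond. The product is `FC(F)(F)C1=CC[C@H](C2CC2)OC1`, and the reacting atoms form a ring of six atoms in an endo transition state.

The forecaster reasoned that the trifluoromethyl group pulls electron density out of the diene and that the carbonyl is itself an electron-poor partner. It reasoned that neither partner is polarised toward the other, so the barrier should be high. For the reaction energy the forecaster argued that a strong carbonyl is given up, so the energy released should stay below that of an all-carbon cycloaddition.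

The convention comes next: unless something else is named, an energy here is an electronic energy at ωB97M-V/def2-TZVP on geometries from B3LYP-D3(BJ)/def2-SVP in the gas phase, and a barrier is counted from the separated molecules. For this saddle point the calculation gives a barrier of 26.2 kcal/mol in electronic energy above the separated molecules at ωB97M-V/def2-TZVP//B3LYP-D3(BJ)/def2-SVP in the gas phase. On the height of the climb, the blind forecast of 27.0 kcal/mol for the barrier in electronic energy above the separated molecules at ωB97M-V/def2-TZVP//B3LYP-D3(BJ)/def2-SVP in the gas phase came out 0.8 kcal/mol too high, which counts as a hit. The product side lies at a -26.9 kcal/mol reaction energy in electronic energy between the separate, relaxed molecules of the two sides at ωB97M-V/def2-TZVP//B3LYP-D3(BJ)/def2-SVP in the gas phase. The blind forecast of -17.0 kcal/mol for the reaction energy in electronic energy between the separate, relaxed molecules of the two sides at ωB97M-V/def2-TZVP//B3LYP-D3(BJ)/def2-SVP in the gas phase came out 9.9 kcal/mol too high.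

The same saddle point carries other numbers once the kind of energy changes. With vibrations in their ground state, going from electronic energy to electronic energy with zero-point energy at B3LYP-D3(BJ)/def2-SVP in the gas phase raises the barrier, counted from the separated molecules, by 1.7 kcal/mol. The enthalpy of activation is the difference in heat content between the transition state and the starting point, thermal energy of motion included. For this kind, going from electronic energy to enthalpy at B3LYP-D3(BJ)/def2-SVP in the gas phase moves the barrier, counted from the separated molecules, by 0.9 kcal/mol, which counts as about the same. The free energy follows as a barrier of 40.9 kcal/mol in free energy (harmonic, 1 atm) above the separated molecules at ωB97M-V/def2-TZVP//B3LYP-D3(BJ)/def2-SVP in the gas phase. Treating the low modes differently yields a barrier of 41.8 kcal/mol in free energy (low modes after Grimme, 1 atm) above the separated molecules at ωB97M-V/def2-TZVP//B3LYP-D3(BJ)/def2-SVP in the gas phase. Changing the standard state of the harmonic value leads to a barrier of 39.0 kcal/mol in free energy (harmonic, 1 M) above the separated molecules at ωB97M-V/def2-TZVP//B3LYP-D3(BJ)/def2-SVP in the gas phase.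

The remaining choice is the starting point of the count. The two partners form a complex, and from it the optimised structures give a barrier of 30.2 kcal/mol in electronic energy above the complex of the two partners at ωB97M-V/def2-TZVP//B3LYP-D3(BJ)/def2-SVP in the gas phase. In free energy the count from that complex is a barrier of 35.1 kcal/mol in free energy (harmonic, 1 atm) above the complex of the two partners at ωB97M-V/def2-TZVP//B3LYP-D3(BJ)/def2-SVP in the gas phase. As for the distance between the two zeros, counted from the complex of the two partners the barrier in electronic energy at B3LYP-D3(BJ)/def2-SVP in the gas phase is 5.4 kcal/mol higher than counted from the separated molecules. The depth of the complex is no sharp number here: in a double-zeta basis close partners borrow each other's basis functions, and that lowers both the complex and the transition state by a few kcal/mol against the separated molecules.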